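Student: What happens, bond by bond, in `C[C:1]#[N+:7][S-:9].COc1ccc(S(=O)(=O)[C:5]#[N:4])cc1>>COc1ccc(S(=O)(=O)[c:5]2[s:9][n:7][c:1](C)[n:4]2)cc1`?

Tutor: C1-N4 and S9-C5 are the two bonds that have to form. Each of C1-N7 and N4-C5 is drawn triple on the left and stands as a link of the ring on the right. The new ring in the product has five members. As drawn, from left to right, this step is a 1,3-dipolar cycloaddition of a nitrile sulfide to a cyano group. Partner A is `C[C:1]#[N+:7][S-:9]`, which bears C1, N7 and S9, and partner B is `COc1ccc(S(=O)(=O)[C:5]#[N:4])cc1`, which bears N4 and C5. A methyl group sits on C1, and C5 carries the sulfonyl group with its methoxy-bearing benzene ring. Three things are open. How far have the new bonds come at the saddle point? Which partner hands over electrons? What does it cost to bend each partner into shape?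

Start with the geometry. The optimised structure has lengths of 2.37 Å for C1-N4 and 2.41 Å for S9-C5 at the transition state. At the other end of the path stand a C1-N4 distance of 1.38 Å at the product end of the path and an S9-C5 distance of 1.73 Å. To put a measure on the progress, a convention: by bond order is meant the Wiberg bond order in the IAO basis, by charge the IAO charge, at B3LYP-D3(BJ)/def2-SVP. C1-N4 stands at 13% of its change in bond order at the transition state, and S9-C5 stands at 27% of its change in bond order. The drawn triple bonds carry a C1-N7 bond order of 2.33 and an N4-C5 bond order of 2.61. On average the two forming bonds stand at 20% of their change in bond order, and the saddle point is early.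

Now the electrons. Partner A has given up 0.25 e of charge at the transition state, and partner B has taken up 0.25 e of charge at the transition state. Look at the terminal sulfur of partner A: the calculation has a charge of -0.15 e on S9 at the reactant end of the path and a charge of 0.06 e on S9 at the transition state.

Bending comes next, and with it the energies. Here the level is B3LYP-D3(BJ)/def2-TZVP//B3LYP-D3(BJ)/def2-SVP in the gas phase, energies are told in electronic energy and a barrier is measured from the complex of the two partners, save where something else is named. The electronic distortion energy of partner A at B3LYP-D3(BJ)/def2-SVP in the gas phase, 11.2 kcal/mol, is larger than that of partner B, 6.6 kcal/mol. The contact between the two bent molecules comes to an electronic interaction energy of -22.3 kcal/mol between the two distorted partners at the transition state at B3LYP-D3(BJ)/def2-SVP in the gas phase.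

How high, then, is the barrier? The calculation arrives at a 7.2 kcal/mol barrier in electronic energy above the complex of the two partners at B3LYP-D3(BJ)/def2-TZVP//B3LYP-D3(BJ)/def2-SVP in the gas phase.

And where does the step end? The path ends at `COc1ccc(S(=O)(=O)c2nc(C)ns2)cc1`, with a reaction energy that comes to -49.6 kcal/mol in electronic energy between the minima at the two ends of the path at B3LYP-D3(BJ)/def2-TZVP//B3LYP-D3(BJ)/def2-SVP in the gas phase.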